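Let's start at the reactant end of the path, with every bond as drawn, and here is the reaction you will follow: `C[C-:3](C)/[NH+:6]=[C:4](/N)[N:1](C)[CH3:7]>>C[C:3](C)([NH:6]/[C:4](N)=[N:1]/C)[CH3:7]`. Take the left side atom by atom. C3 carries a formal negative charge and two methyl groups, and it is bonded to N6. N6 carries a formal positive charge and one hydrogen, and a double bond joins it to C4. C4 also holds an amino group and N1. N1 holds two methyl groups, and one of them is the labelled carbon C7. Count along the chain and you pass four atoms: C3, N6, C4, N1.

What do you see on the right? C3 now holds three methyl groups, and C7 is one of them. N1 keeps one methyl group and has a double bond to C4. N6 still has its hydrogen and is bonded to C3 and C4, and the formal charges are gone. The amino group on C4 stands on both sides. There is no ring on either side.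

So one methyl group moves from N1 to C3. C3-C7 forms and C7-N1 breaks. C4-N1 rises to a double bond. The double bond at C4 goes to N6 on the left and to N1 on the right.

That leaves you with two questions. Where along the path does the transition state lie? And do C3-C7 and C7-N1 change together, or one after the other?

Two conventions come now. What follows is electronic energy at B3LYP-D3(BJ)/def2-SVP in the gas phase wherever nothing else is named, with each barrier counted from the minimum at the reactant end of the path. The bond orders are of Wiberg's kind, in the IAO basis.

Put your eye on C7 and on the two bonds it has to trade. On the climb, at 25% of the stretch of the path in which the bonds change the electronic energy at B3LYP-D3(BJ)/def2-SVP in the gas phase is 31.6 kcal/mol above the minimum at the reactant end of the path, with C3-C7 at 2.43 Å (bond order 0.24), C7-N1 at 1.78 Å (0.71).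

Now look for the top of the climb. Where is it? The transition state comes at 36% of the stretch of the path in which the bonds change, and judged by how far the bond changes have come, the transition state is central. How high is that top? The calculation assigns the step a barrier in electronic energy above the minimum at the reactant end of the path at B3LYP-D3(BJ)/def2-SVP in the gas phase that comes to 34.0 kcal/mol. Beside it stands a barrier in electronic energy above the minimum at the reactant end of the path at ωB97M-V/def2-TZVP//B3LYP-D3(BJ)/def2-SVP in the gas phase that comes to 33.3 kcal/mol.

Now your second question, on the two bonds at C7. Along the path the bonds change in one stage. C3-C7 reaches half of its change at 45% of the stretch of the path in which the bonds change, and C7-N1 reaches half of its change at 38% of that stretch.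

Go on past the top and look at C7 again, with its two bonds. At 52% of the stretch of the path in which the bonds change the electronic energy at B3LYP-D3(BJ)/def2-SVP in the gas phase is 29.7 kcal/mol above the minimum at the reactant end of the path, with C3-C7 at 2.28 Å (bond order 0.58), C7-N1 at 2.06 Å (0.32). At 52% of that stretch the path is not yet at its end: the energy there lies 85.6 kcal/mol above the minimum at the product end of the path. The step as a whole has a -55.9 kcal/mol reaction energy in electronic energy between the minima at the two ends of the path at B3LYP-D3(BJ)/def2-SVP in the gas phase. With the geometries unchanged, a better level, ωB97M-V/def2-TZVP, gives this step a reaction energy of -65.5 kcal/mol.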